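`C[S@:4](=[O:1])[CH2:9]/[CH:3]=[CH:5]/C(F)F`

Bonds to deal with: C5-O1 forms and C9-S4 breaks, in `C[S@:4](=[O:1])[CH2:9]/[CH:3]=[CH:5]/C(F)F>>C[S:4][O:1][C@H:5](C(F)F)[CH:3]=[CH2:9]`. The step drawn here, read from left to right, is a [2,3]-sigmatropic rearrangement of an allylic sulfoxide or selenoxide (the Mislow-Evans type). The reactant is a sulfoxide: S4 carries a methyl group, O1 and the methylene carbon C9, and S4 is a stereocentre as drawn. C9 is joined to C3, and C3 is double-bonded to C5 in a trans alkene. C5 carries one hydrogen and the difluoromethyl group. The product is an open chain with methyl on S4, S4 on O1 and O1 on C5. In the product C5 is the stereocentre and C9 is a terminal methylene end. S4-O1 drops to a single bond, C5-C3 drops to a single bond, and C3-C9 rises to a double bond. At the saddle point the reacting atoms form a ring of five atoms. Nothing was optimised in a solvent model: the gas-phase geometries are kept, and the energy in such a model is computed on them as they are; all barriers rest on electronic energies from B3LYP-D3(BJ)/def2-SVP; the zero of every barrier is the reactant at its lowest located minimum. The barrier of this step is 11.6 kcal/mol in the gas phase, 13.5 kcal/mol in a conductor-like polarizable continuum model of toluene; the shift with the change of medium is +1.9 kcal/mol. With 157 steps of this class counted, eight of ten shifts lie from +1.0 kcal/mol to +1.8 kcal/mol, around a median of +1.5 kcal/mol; this step, itself counted, lies above that span. With a further step of the class in view, add 1.5 kcal/mol to the value in the gas phase, and the result estimates that step's barrier in the conductor-like model of toluene; the margin on that is 0.5 kcal/mol, the farthest that the span runs from its median; the margin is as wide as the shift scatters in the class and says nothing of a model's accuracy. For the step at hand, 11.6 kcal/mol plus 1.5 kcal/mol gives 13.1 kcal/mol; the calculation in the conductor-like model of toluene gives 13.5 kcal/mol, a distance of 0.4 kcal/mol, inside the margin; with nothing added the gap would be 1.9 kcal/mol; a step past the span's end nearer the median may still be inside the margin, which goes by the longer side. This step's gas-phase barrier is better taken from ωB97M-V/def2-TZVP, which on the same geometries gives 24.7 kcal/mol.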